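`[H]/[N:6]=[N:4]\OC.[NH3:7]`

Four atoms make the ring where everything happens at the saddle point: N4, N6, N7 and H7. I start there.

The partners are `[H]/[N:6]=[N:4]\OC` and ammonia, `[NH3:7]`. The product is `CO[NH:4][NH:6][NH2:7]`. I read the changes off the drawings. N6-N7 forms. N4-H7 forms. N7-H7 breaks. N4-N6 drops to a single bond. So ammonia adds across the nitrogen-nitrogen double bond, its nitrogen going to N6 and one of its hydrogens to N4. The methoxy group stays on N4 throughout. Two bonds form and one breaks in the same step.

The geometries come from B3LYP-D3(BJ)/def2-SVP in the gas phase. The other two levels are single points on those structures.

Now the open questions. How high is this barrier? What does the number do when I go from the level of the geometries to each of the other two?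

I fix the convention before any energy: what follows is electronic energy at B3LYP-D3(BJ)/def2-SVP in the gas phase wherever nothing else is named, with each barrier counted from the separated molecules.

Shifts come before barriers. I take the levels one by one. For one of them, in electronic energy in the gas phase, the change from B3LYP-D3(BJ)/def2-SVP to M06-2X/def2-TZVP//B3LYP-D3(BJ)/def2-SVP raises the barrier, counted from the separated molecules, by 5.1 kcal/mol. For the other, in electronic energy in the gas phase, the change from B3LYP-D3(BJ)/def2-SVP to ωB97M-V/def2-TZVP//B3LYP-D3(BJ)/def2-SVP raises the barrier, counted from the separated molecules, by 5.2 kcal/mol.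

Then the barriers themselves, in the same order. The geometry's own level gives a barrier of 68.5 kcal/mol in electronic energy above the separated molecules at B3LYP-D3(BJ)/def2-SVP in the gas phase. Next I note a barrier of 73.6 kcal/mol in electronic energy above the separated molecules at M06-2X/def2-TZVP//B3LYP-D3(BJ)/def2-SVP in the gas phase. The remaining single point comes out as a barrier of 73.7 kcal/mol in electronic energy above the separated molecules at ωB97M-V/def2-TZVP//B3LYP-D3(BJ)/def2-SVP in the gas phase.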